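Which groups sit on the reacting atoms, and what do they belong to? The step as drawn is `C[c:4]1c(=O)o[cH:1][cH:7][cH:2]1.CO[C:6]#[C:9]C>>CO[C:6]1=[C:9](C)[C@@H:1]2OC(=O)[C@@:4]1(C)[CH:2]=[CH:7]2`.

The step drawn here, read from left to right, is a Diels-Alder reaction of a 2-pyrone with an alkyne.

What are the two molecules on the left? One is a six-membered ring of five carbons and one oxygen, with a ring carbonyl group bonded to that oxygen. Its two carbon-carbon double bonds are C4-C2 and C7-C1. The other is an alkyne whose triple bond is C6-C9.

What stands at the four reacting atoms? C4 carries a methyl group and is the ring atom next to the carbonyl carbon. C1 carries a hydrogen and is the ring atom next to the ring oxygen. On the alkyne, C6 carries a methoxy group and C9 a methyl group.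

Which bonds are new on the right? Two bonds form: C4-C6 joins the methyl-bearing ring carbon to the methoxy-bearing alkyne carbon, and C1-C9 joins the ring carbon next to oxygen to the methyl-bearing alkyne carbon.

Which bonds are gone? No bond breaks as drawn. C4-C2 drops to a single bond, and C7-C1 drops to a single bond. C2-C7 rises to a double bond. C6-C9 drops from a triple to a double bond.

What molecule stands on the right? It is one bicyclic molecule with bridgeheads C1 and C4, linked by three bridges of two atoms each: the ester group, C2-C7 and C6-C9.

The level is B3LYP-D3(BJ)/def2-SVP in the gas phase, for geometries and harmonic frequencies too; each reaction energy is the difference between the separate, relaxed molecules of the two sides: what the product side has, less what the reactant side has; the class is one in which two molecules become one; 298.15 K, every species an ideal gas at 1 atm. This step's reaction energy is -39.9 kcal/mol in electronic energy and -21.2 kcal/mol in free energy: a correction of +18.7 kcal/mol. +16.4 kcal/mol is the entropy term by itself: two freely moving molecules have become one, which trades translation and rotation for vibration; zero-point energy and thermal enthalpy make up the other +2.3 kcal/mol of the correction. Over 22,021 computed steps of every class in which two molecules become one (up to 28 non-hydrogen atoms), the median of the corrections is +18.1 kcal/mol and four in five fall between +16.1 kcal/mol and +19.7 kcal/mol; for a similar step of a class not counted here: add 18.1 kcal/mol to its electronic reaction energy; margin 2.0 kcal/mol. The margin is too narrow for some kinds of joining, though, whose correction is only about 15 kcal/mol. In this class by itself 389 steps are counted: a median correction of +18.1 kcal/mol, with four in five from +16.6 kcal/mol to +18.9 kcal/mol; this step lies inside that range. On a further step of the class the estimate of the reaction energy in free energy is its electronic reaction energy plus 18.1 kcal/mol, give or take 1.5 kcal/mol, that range's farthest reach from its median; neither margin says how accurate a reaction energy is at this level: each measures the spread of the correction. On this step the coarser rule gives -21.8 kcal/mol against -21.2 kcal/mol computed: 0.6 kcal/mol apart, inside the coarser rule's margin of 2.0 kcal/mol. With the class known, -39.9 kcal/mol plus 18.1 kcal/mol comes to -21.8 kcal/mol, which leaves 0.6 kcal/mol to the computed -21.2 kcal/mol, inside the class's margin of 1.5 kcal/mol; on this step neither rule is the closer.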